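`CC[N+:3](=[CH2:1])[O-:4].C/[CH:7]=[CH:9]/C(F)(F)F>>CC[N:3]1[CH2:1][C@@H:9](C(F)(F)F)[C@H:7](C)[O:4]1`

`CC[N+:3](=[CH2:1])[O-:4].CO/[CH:9]=[CH:7]/C>>CC[N:3]1[CH2:1][C@@H:9](OC)[C@H:7](C)[O:4]1`

Each of the two reactions drawn here, read from left to right, is a 1,3-dipolar cycloaddition of a nitrone to an alkene.

Common to the trifluoromethyl member and the methoxy member is the nitrone: C1 is a methylene end double-bonded to N3, N3 bears an ethyl group and the formal positive charge, and O4 carries the formal negative charge. Also common to both is C7 of the alkene, which bears a methyl group and is double-bonded to C9. In both reactions two new bonds form, C1-C9 and O4-C7. No bond breaks as drawn; C1-N3 drops to a single bond, and C9-C7 drops to a single bond. The one group that is changed stands on C9, an atom that gains a bond and lies next to C7. The trifluoromethyl member has a trifluoromethyl group on C9, attached through its carbon; the methoxy member has a methoxy group on C9, attached through its oxygen. Each product is a neutral ring of five atoms in the sequence N3, C1, C9, C7, O4. The ethyl group remains on N3, the methyl group on C7 and the varied group on C9, and each product is drawn with a defined configuration at C7 and at C9.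

No structure is optimised anew for either level: the geometries are those of B3LYP-D3(BJ)/def2-SVP; for either member a barrier is the height above the separated molecules; every barrier below is an electronic energy in the gas phase; two barriers that lie 1.0 kcal/mol or less apart count as too close to call.

The barriers at B3LYP/def2-SVP are 9.9 kcal/mol for the trifluoromethyl member and 17.6 kcal/mol for the methoxy member: the trifluoromethyl member has the lower barrier, by 7.7 kcal/mol.

The trifluoromethyl member's barrier stands at 2.1 kcal/mol and the methoxy member's at 10.7 kcal/mol at B3LYP-D3(BJ)/def2-SVP; the trifluoromethyl member's is the lower by 8.6 kcal/mol.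

With the change of level the trifluoromethyl member's barrier moves by -7.8 kcal/mol and the methoxy member's by -6.9 kcal/mol; taken as the methoxy member's barrier less the trifluoromethyl member's, the gap is +7.7 kcal/mol at B3LYP/def2-SVP and +8.6 kcal/mol at B3LYP-D3(BJ)/def2-SVP, a move of 0.9 kcal/mol.

With 211 pairs of 286 reactions of this class counted, a barrier's move has a median size of 8.6 kcal/mol, a gap's move one of 0.5 kcal/mol, and eight of ten gaps move by no more than 1.0 kcal/mol; of the 134 pairs whose gap is called at B3LYP/def2-SVP, the order at B3LYP-D3(BJ)/def2-SVP is the same in 121, the reverse in none and too close to call in 13; the count takes in this pair too.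

For a further pair of this class, the gap at B3LYP/def2-SVP stands for the gap at B3LYP-D3(BJ)/def2-SVP, give or take 1.0 kcal/mol in eight cases of ten; against a gap's 0.5 kcal/mol, a barrier's own median move is 8.6 kcal/mol: twice as much or more; what is counted is what the change of level does to a pair's gap, not the error of either level.

With 0.9 kcal/mol, the move of this pair's gap lies within the allowance of 1.0 kcal/mol; the order of the two holds, with the trifluoromethyl member the lower at B3LYP/def2-SVP as at B3LYP-D3(BJ)/def2-SVP.

How often such an estimate holds was counted on some computed cases of the class; for further cases it may hold less often.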